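`COc1ccccc1C[S@@H+:7][SiH2-:4]>>COc1ccccc1C[S:7][SiH3:4]`

`Fc1ccc(C[S@H+:7][SiH2-:4])cc1>>Fc1ccc(C[S:7][SiH3:4])cc1`

The two reactions drawn here belong to one class: read from left to right, each is a shift of a hydrogen from sulfur to silicon in the Lewis adduct of a silylene with a single thiol molecule, the second half of the insertion into the S-H bond, computed in the gas phase.

The single change between the two structures lies on the benzene ring: the 2-methoxyphenyl member carries a methoxy group on the ring carbon adjacent to the one bearing the methylene carbon, and the 4-fluorophenyl member carries a fluorine atom on the ring carbon opposite that position. Neither group stands on a reacting atom or next to one. In each molecule the ring is joined to the methylene carbon, that carbon is joined to S7, and the changed group lies further off, on the ring beyond the methylene link.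

Each reactant has S7 bonded to three partners: the methylene carbon, H7 and Si4. S7 bears the formal positive charge, and Si4, which holds two hydrogens of its own, bears the formal negative charge. In both members Si4-H7 forms and S7-H7 breaks in the same step, while Si4 and S7 remain bonded on both sides of the arrow. The products are neutral thioethers with no formal charges: S7 links the methylene carbon to Si4, and Si4 holds three hydrogens, the former H7 among them. Each product keeps its ring and its ring substituent as drawn in the reactant.

A gap is called only where it is larger than 1.0 kcal/mol; one set of geometries, from B3LYP-D3(BJ)/def2-SVP, serves both levels; for either member a barrier is the height above the reactant at its lowest located minimum; all barriers here are electronic energies in the gas phase.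

At M06-2X/def2-TZVP, the 2-methoxyphenyl member has a barrier of 19.8 kcal/mol and the 4-fluorophenyl member one of 18.2 kcal/mol, a gap of 1.6 kcal/mol with the 4-fluorophenyl member as the lower.

The 2-methoxyphenyl member comes to a barrier of 21.3 kcal/mol at ωB97M-V/def2-TZVP, the 4-fluorophenyl member to one of 19.2 kcal/mol; the gap is 2.1 kcal/mol, and the lower barrier is the 4-fluorophenyl member's.

Set against M06-2X/def2-TZVP, ωB97M-V/def2-TZVP moves the 2-methoxyphenyl member's barrier by +1.5 kcal/mol and the 4-fluorophenyl member's by +1.0 kcal/mol; the gap between the two, counted as the 4-fluorophenyl member's barrier less the 2-methoxyphenyl member's, changes from -1.6 kcal/mol to -2.1 kcal/mol, by 0.5 kcal/mol.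

Taking the counted pairs of the class together, 123 pairs of 117 reactions, the same change of level moves a barrier by 1.1 kcal/mol in the median and a pair's gap by 0.1 kcal/mol, sizes without sign; eight of ten gaps move by 0.3 kcal/mol or less; of the 61 pairs whose gap is called at M06-2X/def2-TZVP, the order at ωB97M-V/def2-TZVP is the same in 57, the reverse in none and too close to call in 4; this pair is one of those counted.

For a further pair of this class, the gap at M06-2X/def2-TZVP carries over to ωB97M-V/def2-TZVP as it is, within 0.3 kcal/mol in eight cases of ten; the barriers themselves move at least twice as far: 1.1 kcal/mol in the median against 0.1 kcal/mol; how true either level is lies outside these numbers.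

Worked on this pair: a move of 0.5 kcal/mol, beyond the allowance of 0.3 kcal/mol; and the order stands: the lower barrier is the 4-fluorophenyl member's at M06-2X/def2-TZVP and at ωB97M-V/def2-TZVP.

How often such an estimate holds was counted on some computed cases of the class; for further cases it may hold less often.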